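Two bonds have to change in `S(CC)c1c(c[n:4]c2n1ncc2CC)C(OCC)=O.C(=C)[CH2:7][Br:3]>>c12[n+:4](cc(c(SCC)n2ncc1CC)C(OCC)=O)[CH2:7]C=C.[Br-:3]`: N4-C7 forms and C7-Br3 breaks. The change drawn is a halide displacement at carbon by a pyridine-type ring nitrogen. Let us read the drawing slowly. In the substrate, N4 is a ring nitrogen with no substituent of its own, flanked by two ring carbons. In the allyl bromide, C7 is a methylene carbon that holds Br3 on one side and the vinyl group on the other. In the products, N4 carries the allyl group and a formal positive charge, and Br3 is a bromide anion. Two neutral reactants thus give one cation and one anion.

One saddle point can carry several numbers, all of them correct. We put three questions on the board: how high is it, in which kind of energy, and counted from where?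

Let us fix the setting: gas-phase electronic energy, with barriers measured from the separated molecules, if nothing else is said. Behind both geometries and energies stands the neural network potential OrbMol v2. For the saddle point of this step we write down a barrier that comes to 26.5 kcal/mol above the separated molecules, in electronic energy. One starting conformer lies behind the barrier.

Now we change the kind of energy. The treatment of low modes after Grimme gives each vibration an entropy between that of a harmonic oscillator and that of a free rotor, the softer vibrations lying closer to the rotor, while zero-point energy and enthalpy stay harmonic. With that treatment in hand, on the scale of free energy (1 atm, 298 K, low modes after Grimme), the barrier from the separated molecules lies 14.4 kcal/mol higher than in electronic energy. Our board now carries a barrier that comes to 40.9 kcal/mol above the separated molecules, in free energy.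

Next comes the zero. For two partners, the count can begin at a second place as well. The electronic barrier is 4.6 kcal/mol higher from the two partners' complex than from the separate molecules. On that second zero we write a barrier that comes to 31.1 kcal/mol above the partners' complex, in electronic energy. The same zero, taken in free energy, gives us a barrier that comes to 33.2 kcal/mol above the complex of both partners, in free energy. The potential imitates ωB97M-V with def2-TZVPD.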